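Straight from the drawing: in the alkene `CC[CH:7]=[C:2](C)C`, C2 carries two methyl groups, and C7 carries one hydrogen and an ethyl group. The nitrone `[CH2:3]=[N+:6]([O-:9])CC` has an ethyl group on N6, with a bare methylene end at C3 and the oxygen O9 on the same nitrogen. The reaction as drawn is `CC[N+:6](=[CH2:3])[O-:9].CC[CH:7]=[C:2](C)C>>CC[N:6]1[CH2:3][C@@H:7](CC)[C:2](C)(C)[O:9]1`. C3-C7 forms and O9-C2 forms in the same step. The product `CC[C@@H]1CN(CC)OC1(C)C` has a five-membered ring.

The one change swaps the ethyl group on C7 for a trifluoromethyl group, giving the alkene `CC(C)=CC(F)(F)F`. That group sits right on an atom that gains a bond.

The forecaster reasoned that the nitrone would be electron-rich and that an ethyl group would leave the alkene electron-rich too. A poor match of frontier orbitals would follow from that pairing. The forecaster expected the trifluoromethyl group to pull down the empty orbital of the alkene and make C7 more electrophilic, though the choice of C7 is probably mistaken, as such a group tends to make the far carbon, C2, the electrophilic end. On the forecaster's premise, the group should strengthen the interaction with C3. Part of the gain was expected to be lost at O9-C2. The forecaster concluded that the trifluoromethyl member would have the lower barrier, and it guessed a definite size for the gap.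

Energies are given in electronic energy at ωB97M-V/def2-TZVP//B3LYP-D3(BJ)/def2-SVP in the gas phase and a barrier is counted from the separated molecules, unless something else is named. Each member's transition state is the exo one; the endo paths are not compared here. The blind forecast that the trifluoromethyl member would have the lower barrier holds: the barrier in electronic energy above the separated molecules at ωB97M-V/def2-TZVP//B3LYP-D3(BJ)/def2-SVP in the gas phase for the trifluoromethyl member, 10.8 kcal/mol, is lower than that for the ethyl member, 14.3 kcal/mol. As to the size of the gap, the blind forecast of 3.0 kcal/mol for the gap by which the trifluoromethyl member would lie below the other, both barriers taken in electronic energy above the separated molecules at ωB97M-V/def2-TZVP//B3LYP-D3(BJ)/def2-SVP in the gas phase, came out 0.5 kcal/mol too small, which counts as a hit. Read from one member to the other, the barrier in electronic energy above the separated molecules at ωB97M-V/def2-TZVP//B3LYP-D3(BJ)/def2-SVP in the gas phase of the ethyl member lies 3.5 kcal/mol above that of the trifluoromethyl member.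

Now the transition states of both members. By bond order is meant the Wiberg bond order in the IAO basis, by charge the IAO charge, at B3LYP-D3(BJ)/def2-SVP. The transition state is early in both members.

The varied group stands on C7, and the next thing to ask about is the charge on that atom. At this end of the alkene, the charge on C7 at the transition state of the trifluoromethyl member, -0.27 e, is more negative than that at the transition state of the ethyl member, -0.18 e. Across the old double bond, the charge on C2 at the transition state of the trifluoromethyl member, 0.12 e, is more positive than that at the transition state of the ethyl member, 0.09 e. On the nitrone side, the ethyl member has O9 with a charge of -0.47 e at the transition state of the ethyl member, and the trifluoromethyl member has O9 with a charge of -0.45 e at the transition state of the trifluoromethyl member.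

Then the two forming bonds, one against the other. For this pair, at the transition state of the trifluoromethyl member, C3-C7 and O9-C2 are about equally far along. Across the two members, the synchronicity at the transition state of the trifluoromethyl member, 1.00, is larger than that at the transition state of the ethyl member, 0.90. The two members are about the same in the mean share of their change in bond order that the two forming bonds have made and the charge on C3, all at the transition state.

At the end of the step, the reaction energy in electronic energy between the separate, relaxed molecules of the two sides at ωB97M-V/def2-TZVP//B3LYP-D3(BJ)/def2-SVP in the gas phase for the ethyl member, -35.3 kcal/mol, is higher than that for the trifluoromethyl member, -37.5 kcal/mol. One more pair of barriers belongs in these notes. The barrier in electronic energy above the separated molecules at B3LYP-D3(BJ)/def2-SVP in the gas phase for the ethyl member, 9.0 kcal/mol, is higher than that for the trifluoromethyl member, 4.8 kcal/mol.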